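`C(Cc1nn([c:9]([O-:8])c1C)-c1[nH]c2c(cccc2)n1)C(OC)=O.C[CH2:7][Br:5]`

We have two bonds on the board: O8-C7 has to form and C7-Br5 has to break, and the reaction as drawn is `C(Cc1nn([c:9]([O-:8])c1C)-c1[nH]c2c(cccc2)n1)C(OC)=O.C[CH2:7][Br:5]>>c12nc([nH]c1cccc2)-n1[c:9](c(c(CCC(=O)OC)n1)C)[O:8][CH2:7]C.[Br-:5]`. The change drawn is a substitution of halide by an aryloxide.

Let us read what surrounds those atoms. The substrate is built on a five-membered ring with two adjacent nitrogens. The formal negative charge of the substrate stands on O8, and O8 is bonded to C9, a member of that ring. One ring neighbour of C9 is a nitrogen bearing the benzimidazole ring, and the other is a carbon bearing a methyl group. The third ring carbon carries a chain with the methyl ester. Across from all this, the bromoethane offers C7, a methylene carbon bonded to Br5 and to a methyl group. On the right of the arrow, O8 carries the ethyl group, and Br5 is a bromide ion with the negative charge.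

Now the geometry. How long is the bond to bromine in the reactant, and how long are the two reacting bonds at the transition state? The computed structures have C7-Br5 at 1.97 Å at the path's start, then O8-C7 at 2.02 Å and C7-Br5 at 2.48 Å in the transition structure. For comparison, the new bond appears as O8-C7 at 1.46 Å in the path's last minimum.

Lengths of two different bonds are hard for us to set side by side, so we want a second measure. Here Wiberg bond orders and charges are those of GFN2-xTB. What are the bond orders of the two reacting bonds? The optimised saddle point has O8-C7 with a bond order of 0.33 at the saddle point and C7-Br5 with a bond order of 0.49. And what of the bond joining O8 to the ring? Here we find C9-O8 with a bond order of 1.26.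

Which partner gives up charge, and which takes it up? In the calculation, the substrate has given up charge at the transition state, and the bromoethane has taken up charge at the transition state.

That leaves the energy, and we should say where it comes from.

The origin of both energies and geometries is the neural network potential OrbMol v2. As our convention, barriers start from the complex of both partners, as gas-phase electronic energy, if nothing else is said. How high is this step? The calculation shows a barrier that comes to 18.1 kcal/mol. The path was followed from one initial conformer. The potential stands in for ωB97M-V in def2-TZVPD.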